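`Fc1ccc([N:5]=[N+:4]=[N-:8])cc1.C[C:7]([N+](=O)[O-])=[CH2:6]>>C[C@@:7]1([N+](=O)[O-])[N:8]=[N:4][N:5](c2ccc(F)cc2)[CH2:6]1`

`C[N:5]=[N+:4]=[N-:8].C[C:7]([N+](=O)[O-])=[CH2:6]>>C[N:5]1[N:4]=[N:8][C@:7](C)([N+](=O)[O-])[CH2:6]1`

One class holds both reactions shown: taken from left to right as drawn, either one is a 1,3-dipolar cycloaddition of an azide to an alkene.

The single change between the two structures is the group on N5: the 4-fluorophenyl member carries a 4-fluorophenyl group there, the methyl member a methyl group. On the left-hand side of each reaction stand two separate molecules. One is the azide, a chain of three nitrogen atoms running N5, N4, N8, with the changed group on its end atom N5, a formal positive charge on N4 and a formal negative charge on N8. The other is the alkene, whose double bond joins the methylene end C6 to C7; C7 bears a methyl group and a nitro group. On the right-hand side of each reaction stands one molecule, with a five-membered ring of N5, N4, N8, C7 and C6. That ring holds two bonds that the left-hand side does not have: N5-C6 and N8-C7. N5-N4 drops to a single bond, C6-C7 drops to a single bond, and the formal charges on N4 and N8 are gone. On each side the changed group sits directly on N5, an atom whose bonds change. N8 and C7, the atoms of the other new bond, lie further off.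

The reaction energies compared come from the single level B3LYP-D3(BJ)/def2-SVP, for the gas phase; one definition serves both members: right-hand side less left-hand side, taken between the separate, relaxed molecules of the two sides; the structures of reactants and products were optimised once, at B3LYP-D3(BJ)/def2-SVP, and their harmonic frequencies come from that level too; a difference of 1.0 kcal/mol or less is too close to call; above that, the lower reaction energy is the more negative or less positive one; the conditions behind a free energy are an ideal gas at 1 atm for each molecule, and 298.15 K; two molecules end as one in both reactions: translation and rotation are given up for vibration, a loss of entropy that the free energy counts and the electronic energy does not.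

The 4-fluorophenyl member's reaction energy in electronic energy amounts to -26.8 kcal/mol, the methyl member's to -28.2 kcal/mol; the two differ by 1.4 kcal/mol, with the methyl member the lower.

For the reaction energy in free energy the calculation returns -9.9 kcal/mol for the 4-fluorophenyl member and -11.2 kcal/mol for the methyl member; the two differ by 1.3 kcal/mol, with the methyl member the lower.

The methyl member's reaction energy less the 4-fluorophenyl member's equals the energy of an exchange on paper, in which the methyl member's reaction runs forwards and the 4-fluorophenyl member's backwards.

From electronic energy to free energy, +16.9 kcal/mol is the shift of the 4-fluorophenyl member's reaction energy and +17.0 kcal/mol that of the methyl member's; the difference reads -1.4 kcal/mol in electronic energy and -1.3 kcal/mol in free energy and so changes by 0.1 kcal/mol.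

From 505 reactions of this class 490 pairs were formed and counted: a reaction energy shifts by 17.6 kcal/mol in the median, a difference by 0.4 kcal/mol (sizes only); eight in ten differences change by 0.7 kcal/mol at most; a lower member is named in electronic energy in 350 pairs; in free energy that member stays lower in 320, gives way in 1, and the call is too close in 29; that count includes this pair.

For one more pair from the class, the difference in free energy can be put equal to the one in electronic energy, a rule that is off by 0.7 kcal/mol or less eight times out of ten; the ranking is kept in 320 of 350 ranked pairs; the 0.4 kcal/mol of a difference compares with 17.6 kcal/mol for a reaction energy on its own: at least double; what is measured is the change of the kind of energy, not the error of the harmonic treatment.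

In this pair the difference changes by 0.1 kcal/mol, within the rule's 0.7 kcal/mol; and the methyl member keeps the lower reaction energy from electronic energy to free energy.

How often such an estimate holds was counted on some computed cases of the class; for further cases it may hold less often.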